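Read the groups on the reacting atoms straight off the drawing: `C/[CH:4]=[NH+:8]\[C-:9](C)O.C[CH3:6]>>C[CH:4]([NH:8][CH:9](C)O)[CH2:6]C`. The class of this step gathers steps that start from two molecules, drawn from a public data set and recomputed alike, in each of which, as here, a carbon-carbon bond forms, a carbon-hydrogen bond forms, a carbon-hydrogen bond breaks and a carbon-nitrogen double bond becomes a single bond. The class takes in which changing bonds share an atom and leaves out all else in a structure; in size the members go up to 9 non-hydrogen atoms.

In the first molecule, C4 carries a methyl group and one hydrogen, and a double bond joins it to N8. N8 carries one hydrogen and the formal positive charge, and its other neighbour is C9. C9 carries a methyl group, a hydroxyl group and the formal negative charge, and it has no hydrogen of its own. The second molecule is ethane: C6 carries three hydrogens, H6 among them, and a methyl group. In the step, C6-H6 breaks and C9-H6 forms, which puts H6 on C9. C4-C6 forms as a new carbon-carbon bond, joining the two molecules, and C4-N8 drops to a single bond. At the saddle point the reacting atoms C4, N8, C9, H6 and C6 form a ring of five atoms. The product carries no formal charge: C4 now bears an ethyl group beside its methyl group, its hydrogen and N8, and C9 bears the former H6 beside its methyl and hydroxyl groups.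

Electronic energies in the gas phase, barriers from the separated molecules; both levels on geometries from B3LYP-D3(BJ)/def2-SVP. 36.1 kcal/mol at B3LYP/def2-SVP, 29.7 kcal/mol at B3LYP-D3(BJ)/def2-SVP: this step's barrier moves by -6.4 kcal/mol between the two. The class's own record, 54 steps computed alike: a median move of -5.5 kcal/mol, eight of ten from -7.0 kcal/mol to -4.3 kcal/mol: this step lies inside that span. What carries over to a next step computed alike is the barrier at B3LYP/def2-SVP plus the class's median, with an allowance of 1.5 kcal/mol, as an estimate of the barrier at B3LYP-D3(BJ)/def2-SVP: the sum lay that near in eight of ten or more of the steps counted. Taken as it is, this step's barrier at B3LYP/def2-SVP misses the one at B3LYP-D3(BJ)/def2-SVP by 6.4 kcal/mol; adding the median gives 30.6 kcal/mol and leaves 0.9 kcal/mol: within the allowance. This step is one of the 54 steps counted.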